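The bonds to be made in `CC(=O)O/[CH:8]=[CH:4]/[CH:2]=[CH2:6].C[C:1](c1ccco1)=[S:7]>>CC(=O)O[C@@H:8]1[CH:4]=[CH:2][CH2:6][S:7][C@@:1]1(C)c1ccco1` are C8-C1 and C6-S7; the bond to be unmade is the pi component of C1-S7, which drops to a single bond. As drawn, from left to right, this step is a hetero-Diels-Alder reaction of a diene with a thiocarbonyl compound. The diene `[CH2:6]=[CH:2]/[CH:4]=[CH:8]/OC(C)=O` is the four-carbon chain C8, C4, C2, C6, with double bonds C8-C4 and C2-C6 joined by the single bond C4-C2. C6 is a methylene end. C8, the other end, carries one hydrogen and the oxygen of an acetoxy group. The thiocarbonyl compound `C[C:1](=[S:7])c1ccco1` is a thioketone: its carbon C1 is double-bonded to S7 and bears a methyl group and a furan ring, attached through the ring carbon next to the furan oxygen. The new bond C8-C1 joins the acetoxy-bearing end of the diene to the thiocarbonyl carbon, and the new bond C6-S7 joins the methylene end to sulfur. C8-C4 drops to a single bond, C2-C6 drops to a single bond, and C4-C2 rises to a double bond. The new six-membered ring runs through C8, C4, C2, C6, S7 and C1 and holds one carbon-carbon double bond. In this ring C1 is a quaternary carbon bearing S7, C8, the methyl group and the furan ring, while C8 bears the acetoxy group and one hydrogen. C8 and C1 are stereocentres, each drawn with a defined configuration. Gas phase, electronic energies, barriers from the separated molecules; the geometries come from B3LYP-D3(BJ)/def2-SVP. +7.5 kcal/mol: by so much this step's barrier moves from B3LYP-D3(BJ)/def2-SVP, 4.0 kcal/mol, to ωB97M-V/def2-TZVP, 11.5 kcal/mol. The median move among 148 steps of its class computed alike is +6.1 kcal/mol; the middle eight tenths reach from +3.9 kcal/mol to +7.2 kcal/mol: this step lies over the upper end of that span. What carries over to a next step computed alike is the barrier at B3LYP-D3(BJ)/def2-SVP plus the class's median, with an allowance of 2.2 kcal/mol, as an estimate of the barrier at ωB97M-V/def2-TZVP: the sum lay that near in eight of ten or more of the steps counted. With no median added, this step's two barriers, 4.0 kcal/mol and 11.5 kcal/mol, are 7.5 kcal/mol apart; once the median is added the distance is 1.4 kcal/mol (the sum: 10.1 kcal/mol): within the allowance; the allowance is the greater distance from the median to an end of the span, so a step past the end nearer the median may still lie within it. This step is one of the 148 steps counted.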